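`COC(=O)[CH:1]=[N+:2]=[N-:9].CC[C:6](C)=[CH2:4]`

Student: When the diazo ester adds to this alkene, where along the path does the top of the barrier lie, and what do the two new bonds look like there?

Tutor: Start with the ring of five reacting atoms, because everything that changes happens inside it. Going round, the ring is C1, N2, N9, C6, C4, and then C1 again. Three of these atoms come from the diazo ester `COC(=O)[CH:1]=[N+:2]=[N-:9]`. There C1 carries the ester group and a hydrogen, N2 is the middle nitrogen with the formal positive charge, and N9 is the end nitrogen with the formal negative charge. The other two atoms come from the alkene `CC[C:6](C)=[CH2:4]`. C4 is its methylene end, and C6 is the carbon that bears a methyl and an ethyl group.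

Now compare this with the product `CC[C@:6]1(C)[N:9]=[N:2][C@@H:1](C(=O)OC)[CH2:4]1`. Two bonds form: C1-C4 is a new bond between the two carbons, and N9-C6 is a new bond from the end nitrogen to the substituted carbon. Inside the partners, C1-N2 drops to a single bond and C4-C6 drops to a single bond. The product keeps a double bond between the two nitrogens, and both formal charges are gone. In the transition state, the ester carbonyl group is s-trans to the reacting C1-N2 double bond.

That leaves your questions, and I add some of my own. How long are C1-C4 and N9-C6 at the start of the stretch in which the bonds change? How long are they at the top? Do the bond changes come in one go or in separate parts? How high is the barrier?

We need two conventions to follow the path. For the energies, barriers are counted from the complex of the two partners; unless something else is named they are given in electronic energy, in the gas phase, at B3LYP-D3(BJ)/def2-SVP. For the bonds, bond orders are Wiberg bond orders in the IAO basis.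

Look at the two gaps that the ring has to close, at the reactant end of the stretch. In the calculation, 3% into the stretch of the path in which the bonds change, the electronic energy at B3LYP-D3(BJ)/def2-SVP in the gas phase stands at 11.7 kcal/mol above the complex of the two partners; C1-C4 is 2.61 Å long (bond order 0.06), N9-C6 is 2.54 Å long (0.06).

Next, move along to the point where the energy reaches its maximum, and look at the same two gaps again. There, 38% into that stretch the energy stands at 21.1 kcal/mol; C1-C4 is 2.23 Å long (bond order 0.35), N9-C6 is 2.21 Å long (0.31). On the place of the top, the transition state comes at 38% of the stretch of the path in which the bonds change, and judged by how far the bond changes have come, the transition state is early.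

Which of the two new bonds has come further at that point? The computed bond orders say that C1-C4 and N9-C6 are about equally far along at the transition state. As for the course of the whole path, along the path the bonds change in one stage.

Your last question was the height. The path we have walked has a barrier of 21.1 kcal/mol in electronic energy above the complex of the two partners at B3LYP-D3(BJ)/def2-SVP in the gas phase. A second energy evaluation on the same geometries yields a barrier of 24.0 kcal/mol in electronic energy above the complex of the two partners at ωB97M-V/def2-TZVP//B3LYP-D3(BJ)/def2-SVP in the gas phase.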